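I start with the frontier orbitals of the two molecules. Partner A is `[CH2-:9][N+:7]#[C:5]C(F)F`, which bears C5, N7 and C9, and partner B is `C[C:4](=[O:1])C(F)(F)F`, which bears O1 and C4. I set down the HOMO of partner A at -6.3 eV at B3LYP-D3(BJ)/def2-SVP and the LUMO of partner A at -1.1 eV at B3LYP-D3(BJ)/def2-SVP. For partner B I set down the HOMO of partner B at -7.9 eV at B3LYP-D3(BJ)/def2-SVP and the LUMO of partner B at -1.7 eV at B3LYP-D3(BJ)/def2-SVP. Which pairing has the narrower gap? The gap from the HOMO of partner A to the LUMO of partner B at B3LYP-D3(BJ)/def2-SVP, 4.6 eV, is smaller than the gap from the HOMO of partner B to the LUMO of partner A at B3LYP-D3(BJ)/def2-SVP, 6.8 eV. That gives me something to test: does charge pass from partner A to partner B?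

Now the whole step: `FC(F)[C:5]#[N+:7][CH2-:9].C[C:4](C(F)(F)F)=[O:1]>>C[C@:4]1(C(F)(F)F)[C:5](C(F)F)=[N:7][CH2:9][O:1]1`. The step drawn here, read from left to right, is a 1,3-dipolar cycloaddition of a nitrile ylide to a carbonyl group.

I read the structures. C5 carries the difluoromethyl group and is triply bonded to N7. N7 bears the positive formal charge and C9 the negative one. C4 carries a methyl group and a trifluoromethyl group, and it is doubly bonded to O1. Two bonds form: C5-C4 and C9-O1. C4-O1 drops to a single bond, and C5-N7 drops to a double bond. The product holds a five-membered ring.

Three questions now. How long are the new bonds at the saddle point? Which of them has come further? How high is the saddle point?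

I fix my terms: bond orders are Wiberg bond orders in the IAO basis and charges are IAO charges, at B3LYP-D3(BJ)/def2-SVP. The saddle point has 2.13 Å for C5-C4 and 2.42 Å for C9-O1 at the transition state. Against these stand C5-C4 measuring 1.54 Å at the product end of the path and C9-O1 measuring 1.43 Å. C5-C4 is further along than C9-O1 at the transition state. In numbers, the bond order of C5-C4 at the transition state, 0.34, is larger than that of C9-O1, 0.16. C5-C4 stands at 33% of its change in bond order at the transition state, and C9-O1 stands at 16% of its change in bond order.

Where on the path am I? On average the two forming bonds stand at 25% of their change in bond order. The transition state is early.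

Back to my test on charge. Partner A has given up 0.29 e of charge at the transition state, and partner B has taken up 0.29 e of charge at the transition state. On the oxygen, I place O1 with a charge of -0.37 e at the reactant end of the path beside O1 with a charge of -0.49 e at the transition state.

Now the energy. The setting, unless another is named: electronic energy, ωB97X-D/def2-TZVP//B3LYP-D3(BJ)/def2-SVP, the gas phase, with a barrier measured from the complex of the two partners. The calculation gives a 4.4 kcal/mol barrier at ωB97X-D/def2-TZVP//B3LYP-D3(BJ)/def2-SVP in the gas phase, in electronic energy, above the complex of the two partners. Where does the step end? It ends with a reaction energy of -54.1 kcal/mol at ωB97X-D/def2-TZVP//B3LYP-D3(BJ)/def2-SVP in the gas phase, in electronic energy, between the minima at the two ends of the path.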